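As drawn, the azomethine imine `O=C1CC[N+:4](=[CH2:1])[N-:6]1` has two plainly different ends. C1 is a bare methylene, doubly bonded to the positively charged ring nitrogen N4. The other end, N6, bears the formal negative charge and sits directly beside the ring carbonyl group. The alkyne `c1cncc([C:8]#[CH:5])c1` also has two different ends: C5 is the terminal carbon and carries a hydrogen, while C8 carries the pyridyl ring.

These ends can pair in two ways. On the substituted carbon at carbon path, `O=C1CC[N+:4](=[CH2:1])[N-:6]1.c1cncc([C:8]#[CH:5])c1>>O=C1CC[N:4]2[CH2:1][C:8](c3cccnc3)=[CH:5][N:6]12`, C1-C8 and N6-C5 form. On the substituted carbon at nitrogen path, `O=C1CC[N+:4](=[CH2:1])[N-:6]1.c1cncc([C:8]#[CH:5])c1>>O=C1CC[N:4]2[CH2:1][CH:5]=[C:8](c3cccnc3)[N:6]12`, C1-C5 and N6-C8 form. On either path, C1-N4 drops to a single bond and C5-C8 drops from a triple to a double bond.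

The forecaster reasoned that the occupied orbital of the dipole would drive the event. The forecaster thought that N6 would carry the larger share of that orbital. It reasoned that the empty orbital of the alkyne would concentrate on the terminal carbon C5, because the aryl ring would shift it outward. The forecaster expected that the best match would join N6 to C5 and leave C1 to close onto C8. The forecaster argued that placing C8 next to C1 would keep the pyridyl group clear of the ring, while the rival pairing would push that group against the carbonyl side. The forecaster expected that the substituted carbon at carbon path would have the lower barrier, and it guessed how large the gap would be.

Energies are given in electronic energy at ωB97M-V/def2-TZVP//B3LYP-D3(BJ)/def2-SVP in the gas phase and a barrier is counted from the separated molecules, unless something else is named. The blind forecast that the substituted carbon at carbon path would have the lower barrier does not hold: the barrier in electronic energy above the separated molecules at ωB97M-V/def2-TZVP//B3LYP-D3(BJ)/def2-SVP in the gas phase on the substituted carbon at carbon path, 10.2 kcal/mol, is higher than that on the substituted carbon at nitrogen path, 8.2 kcal/mol. As for the size of the margin, the blind forecast of 3.0 kcal/mol for the gap by which the substituted carbon at carbon path would lie below the other, both barriers taken in electronic energy above the separated molecules at ωB97M-V/def2-TZVP//B3LYP-D3(BJ)/def2-SVP in the gas phase, came out 5.0 kcal/mol too large.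

The substituted carbon at nitrogen path is favoured over the substituted carbon at carbon path, of the paths computed. In the calculation, the barrier in electronic energy above the separated molecules at ωB97M-V/def2-TZVP//B3LYP-D3(BJ)/def2-SVP in the gas phase of the substituted carbon at carbon path lies 2.0 kcal/mol above that of the substituted carbon at nitrogen path. For comparison, the barrier in electronic energy above the separated molecules at B3LYP-D3(BJ)/def2-SVP in the gas phase on the substituted carbon at nitrogen path, 2.4 kcal/mol, is lower than that on the substituted carbon at carbon path, 6.2 kcal/mol. For the two products, the reaction energy in electronic energy between the separate, relaxed molecules of the two sides at ωB97M-V/def2-TZVP//B3LYP-D3(BJ)/def2-SVP in the gas phase on the substituted carbon at nitrogen path, -58.6 kcal/mol, and that on the substituted carbon at carbon path, -59.3 kcal/mol, are about the same.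

The next question is how the transition states themselves are built. By bond order is meant the Wiberg bond order in the IAO basis, by charge the IAO charge, at B3LYP-D3(BJ)/def2-SVP. The transition state is early in both paths. Across the pair, the two paths are about the same in the mean share of their change in bond order that the two forming bonds have made and the charge on C1, all at the transition state.

The differences lie in the balance of the forming bonds and in the charges. C1-C8 and N6-C5 are about equally far along at the transition state of the substituted carbon at carbon path, whereas at the transition state of the substituted carbon at nitrogen path, C1-C5 is further along than N6-C8. Expressed as one number, the synchronicity at the transition state of the substituted carbon at nitrogen path, 0.62, is smaller than that at the transition state of the substituted carbon at carbon path, 0.99.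

The alkyne carbons carry -0.10 e on C8 at the transition state of the substituted carbon at carbon path and -0.15 e on C5. The same two carbons carry -0.25 e on C5 at the transition state of the substituted carbon at nitrogen path and 0.00 e on C8. At the nitrogen end of the dipole, the charge on N6 at the transition state of the substituted carbon at carbon path, -0.27 e, is more positive than that at the transition state of the substituted carbon at nitrogen path, -0.32 e.

Does the charge on N6 at the transition state go along with the barrier in this pair?

In this pair the lower barrier in electronic energy above the separated molecules at ωB97M-V/def2-TZVP//B3LYP-D3(BJ)/def2-SVP in the gas phase goes with the more negative charge on N6 at the transition state.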